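Notes to self, starting from the drawings. The reactant is `C/[C:8](=[N:5]/O)[C:3](=[O:6])[NH:7]C`, the product `C[C:8]([N:5](O)[NH:7]C)=[C:3]=[O:6]`. In the reactant C3 is the amide carbon: it carries O6, the methylamino nitrogen N7, and C8. C8 carries a methyl group and is double-bonded to the oxime nitrogen N5, which bears the hydroxyl group. In the product N7 has left C3 and sits on N5, and the C8, C3, O6 chain is drawn as a ketene.

Bond by bond, read off the drawings. N7-N5 forms. N7-C3 breaks. C3-C8 rises to a double bond. C8-N5 drops to a single bond. What migrates is the methylamino group, from C3 to N5, and C8 lies between those two atoms. So N7, C3, C8 and N5 make up a four-membered ring at the transition state, with O6 outside it. One molecule goes in, one comes out.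

Before asking anything of this molecule itself: what can be borrowed from relatives, and what counts as a relative?

The class is defined by the bonds that form, break and change their bond order (N7-N5 forms, N7-C3 breaks, and C3-C8 and C3-O6 and C8-N5 change their bond order), by one reactant molecule and by the RGD1 data set, computed anew at B3LYP-D3(BJ)/def2-SVP; nothing else is shared by rule. The numbers of the class are counted over 43 of the reactions of this class from the RGD1 data set that we have computed anew, each with a path of our own that joins its two ends.

Lengths come ahead of energies. How long is the new nitrogen-nitrogen contact at the saddle points of that set? The count yields a median N7-N5 length of 1.81 Å at the transition states of the class. Carried over to my molecule, the class card's estimate of 1.81 Å for N7-N5 at the transition state, made without this reaction, came out 0.12 Å too short. For the bond that gives way, the class card's estimate of 1.57 Å for N7-C3 at the transition state, made without this reaction, came out 0.02 Å too long. The optimised saddle point of this reaction itself has N7-N5 at 1.93 Å and N7-C3 at 1.55 Å at the transition state. As for where it lies along the path, the saddle point is central.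

Now the energies. For these notes, the level is ωB97M-V/def2-TZVP//B3LYP-D3(BJ)/def2-SVP in the gas phase and the energies are given in electronic energy, unless something else is named; a barrier is counted from the minimum at the reactant end of the path.

How high do the relatives sit? The anchor is a median barrier of the class of 86.4 kcal/mol in electronic energy above the minimum at the reactant end of the path. The spread around it runs from a 10th-percentile barrier of the class of 71.1 kcal/mol to a 90th-percentile barrier of the class of 97.6 kcal/mol. On the reaction-energy side the set has a median reaction energy of the class of 54.1 kcal/mol in electronic energy.

What does that give for my case when my case is kept out of the count? Here the class card's estimate of 86.5 kcal/mol for the barrier in electronic energy above the minimum at the reactant end of the path at ωB97M-V/def2-TZVP//B3LYP-D3(BJ)/def2-SVP in the gas phase, made without this reaction, came out 2.1 kcal/mol too high. How good is this way of estimating over the whole set? The check gives a mean absolute error of 9.7 kcal/mol for the card's own estimate of the barrier in electronic energy (the median of the other members), each member left out in turn. A second measure of the same test: for 28% of the members the left-out estimate lies within two kcal/mol of the calculated barrier.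

Last, the values computed for this reaction itself, to be kept apart from the borrowed ones above. From ketene product back to oxime amide, the two ends of the path are separated by a reaction energy of 50.9 kcal/mol in electronic energy between the minima at the two ends of the path at ωB97M-V/def2-TZVP//B3LYP-D3(BJ)/def2-SVP in the gas phase. The shift of the methylamino group through the four-membered ring comes with a barrier of 84.4 kcal/mol in electronic energy above the minimum at the reactant end of the path at ωB97M-V/def2-TZVP//B3LYP-D3(BJ)/def2-SVP in the gas phase.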